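Notes to self, reading the structures first. In `c1ccc([C:3]#[N+:5][CH2-:4])cc1` the phenyl group sits on C3, N5 stands in the middle, and C4 is a bare methylene end. In `c1coc([C:2]#[CH:6])n1` the oxazole ring sits on C2, and C6 is the terminal alkyne carbon with its hydrogen. The whole step as drawn: `c1ccc([C:3]#[N+:5][CH2-:4])cc1.c1coc([C:2]#[CH:6])n1>>c1ccc([C:3]2=[N:5][CH2:4][C:2](c3ncco3)=[CH:6]2)cc1`.

As drawn, from left to right, this step is a 1,3-dipolar cycloaddition of a nitrile ylide to an alkyne.

Two bonds form, C3-C6 and C4-C2, and a five-membered ring closes with N5 inside it. The product shows a double bond between C2 and C6 and another between C3 and N5.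

How high should the barrier be from the drawing alone? The forecaster thought the ylide a very reactive dipole with a high-lying filled orbital. It reasoned that the phenyl group on C3 would dampen this slightly. The forecaster reasoned that the linear alkyne carbons would have to bend and that some dipole conjugation would be lost. It expected a low barrier that still had to be paid for. The forecaster expected a strongly negative reaction energy as well. It reasoned that two new carbon-carbon single bonds would cost only one alkyne pi bond and the weak pi system of the ylide.

Now the calculation. What follows is electronic energy at ωB97M-V/def2-TZVP on geometries from B3LYP-D3(BJ)/def2-SVP in the gas phase wherever nothing else is named, with each barrier counted from the separated molecules. The saddle point comes with a 3.3 kcal/mol barrier in electronic energy above the separated molecules at ωB97M-V/def2-TZVP//B3LYP-D3(BJ)/def2-SVP in the gas phase. The blind forecast of 8.0 kcal/mol for the barrier in electronic energy above the separated molecules at ωB97M-V/def2-TZVP//B3LYP-D3(BJ)/def2-SVP in the gas phase came out 4.7 kcal/mol too high.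

Next, the kinds of energy. Zero-point energy is the vibrational energy that a molecule keeps even at absolute zero. With that term included, the calculation has a 4.0 kcal/mol barrier in electronic energy with zero-point energy above the separated molecules at ωB97M-V/def2-TZVP//B3LYP-D3(BJ)/def2-SVP in the gas phase. Enthalpy comes next, with a 3.8 kcal/mol barrier in enthalpy above the separated molecules at ωB97M-V/def2-TZVP//B3LYP-D3(BJ)/def2-SVP in the gas phase. Moving on to free energy, the count stands at a 15.2 kcal/mol barrier in free energy (harmonic, 1 atm) above the separated molecules at ωB97M-V/def2-TZVP//B3LYP-D3(BJ)/def2-SVP in the gas phase. The Grimme treatment of the low modes brings a 16.9 kcal/mol barrier in free energy (low modes after Grimme, 1 atm) above the separated molecules at ωB97M-V/def2-TZVP//B3LYP-D3(BJ)/def2-SVP in the gas phase. Changing the standard state in the harmonic treatment brings a 13.3 kcal/mol barrier in free energy (harmonic, 1 M) above the separated molecules at ωB97M-V/def2-TZVP//B3LYP-D3(BJ)/def2-SVP in the gas phase. The same change with the Grimme treatment brings a 15.0 kcal/mol barrier in free energy (low modes after Grimme, 1 M) above the separated molecules at ωB97M-V/def2-TZVP//B3LYP-D3(BJ)/def2-SVP in the gas phase.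

Where does the count start? Up to here every barrier stands on the separated molecules. The two partners also form a complex, and that minimum is a starting point of its own. From there the calculation has an 8.0 kcal/mol barrier in electronic energy above the complex of the two partners at ωB97M-V/def2-TZVP//B3LYP-D3(BJ)/def2-SVP in the gas phase. The free energy with the Grimme treatment and the same standard state comes to a 9.1 kcal/mol barrier in free energy (low modes after Grimme, 1 M) above the complex of the two partners at ωB97M-V/def2-TZVP//B3LYP-D3(BJ)/def2-SVP in the gas phase.

Now where the step leads. The step ends on a reaction energy of -102.7 kcal/mol in electronic energy between the separate, relaxed molecules of the two sides at ωB97M-V/def2-TZVP//B3LYP-D3(BJ)/def2-SVP in the gas phase. The blind forecast of -68.0 kcal/mol for the reaction energy in electronic energy between the separate, relaxed molecules of the two sides at ωB97M-V/def2-TZVP//B3LYP-D3(BJ)/def2-SVP in the gas phase came out 34.7 kcal/mol too high. The path shows a reaction energy of -98.0 kcal/mol in electronic energy between the minima at the two ends of the path at ωB97M-V/def2-TZVP//B3LYP-D3(BJ)/def2-SVP in the gas phase. Its two ends also show a reaction energy of -93.8 kcal/mol in electronic energy between the minima at the two ends of the path at B3LYP-D3(BJ)/def2-SVP in the gas phase.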